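Notes to self, one step, read from the drawing: `Cl[C:8]1=[C:6](Oc2ccccc2)[O:7][C:9](=[O:10])[C:1]1=[O:5]>>[O+:10]#[C-:9].Cl[C:8]([C:6](Oc1ccccc1)=[O:7])=[C:1]=[O:5]`. Chlorine sits on C8, a phenoxy group sits on C6, and C1 and C9 each carry a carbonyl oxygen, O5 on C1 and O10 on C9. As drawn, from left to right, this step is a loss of carbon monoxide from a furan-2,3-dione to an alpha-oxoketene.

The reactant `[O:10]=[C:9]1[O:7][C:6](Oc2ccccc2)=[C:8](Cl)[C:1]1=[O:5]` is a five-membered ring of four carbons and one oxygen, running C1, C8, C6, O7, C9 and back to C1. C8-C6 is the ring's carbon-carbon double bond. C6 bears two oxygens: O7 in the ring and the phenoxy oxygen outside it. C9 lies between O7 and C1, and C1 lies between C9 and C8. The two carbonyl carbons are therefore directly bonded to each other, and C9 is also bonded to the ring oxygen.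

Two bonds break, O7-C9 and C9-C1, and these are the two ring bonds of C9. That releases C9 and O10 as carbon monoxide, `[C-:9]#[O+:10]`, and C9-O10 rises to a triple bond. The ring is gone, and what remains is the open chain `[O:5]=[C:1]=[C:8](Cl)[C:6](=[O:7])Oc1ccccc1`. In this chain, O7-C6 rises to a double bond, which gives C6 an ester carbonyl with the phenoxy group still on it. C8-C6 drops to a single bond. C1-C8 rises to a double bond, and C1 now has two neighbours, C8 and O5, which makes it the central carbon of a ketene. C8 carries the chlorine, the ketene carbon C1 and the ester carbon C6.

Geometries from B3LYP-D3(BJ)/def2-SVP; on them electronic energies in the gas phase, barriers from the reactant at its lowest located minimum. Between B3LYP-D3(BJ)/def2-SVP and ωB97M-V/def2-TZVP this step's barrier moves by -0.8 kcal/mol: from 21.1 kcal/mol to 20.3 kcal/mol. In its class, 219 steps computed alike, the same change comes to -0.5 kcal/mol in the median and to between -2.4 kcal/mol and +0.3 kcal/mol in eight of ten: this step lies inside that span. The class's median move, -0.5 kcal/mol, is small: what counts on a next step of this class computed alike is the allowance: the barrier at B3LYP-D3(BJ)/def2-SVP with the median added came within 1.9 kcal/mol of the barrier at ωB97M-V/def2-TZVP in eight of ten or more of these steps. For this step the sum is 20.6 kcal/mol and the barrier at ωB97M-V/def2-TZVP 20.3 kcal/mol: 0.3 kcal/mol apart, within the allowance.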